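`COc1cccc[c:5]1[C:3](=O)[N:4]=[N+:8]=[N-:7]`

On the ring carbon C5 sits a carbonyl carbon, C3, and C3 carries the azide chain through N4, as drawn in `COc1cccc[c:5]1[C:3](=O)[N:4]=[N+:8]=[N-:7]>>COc1cccc[c:5]1[N:4]=[C:3]=O.[N:8]#[N:7]`. The step drawn here, read from left to right, is a Curtius rearrangement. The reactant `COc1cccc[c:5]1[C:3](=O)[N:4]=[N+:8]=[N-:7]` is an acyl azide built on a six-membered benzene ring. A methoxy group stands on the ring carbon next to C5, and the other four ring carbons each carry a hydrogen. C3 has three neighbours as drawn: its carbonyl oxygen, the ring carbon C5 and the nitrogen N4. The chain runs from N4 through N8 to N7, drawn with a double bond between each pair of nitrogens. N8 carries the formal positive charge and N7 the formal negative charge. N4 has no formal charge and no hydrogen; its only neighbours are C3 and N8. The molecule as a whole is neutral.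

Five bonds between the labelled atoms are involved. C5-C3 breaks, and the ring loses its link to the carbonyl carbon. N4-N8 breaks, and the azide chain is cut in two. In the same step the new bond C5-N4 forms, which puts nitrogen on the ring where carbon stood. C3-N4 rises to a double bond, and N8-N7 rises to a triple bond. What is new in the product `COc1cccc[c:5]1[N:4]=[C:3]=O` is an isocyanate group on the ring at C5, with C3 now holding two double bonds. N8 and N7 leave as dinitrogen, `N#N`. The methoxy group and the four ring hydrogens stay as they were drawn.

Both barriers are electronic energies in the gas phase, counted from the reactant at its lowest located minimum, on geometries from B3LYP-D3(BJ)/def2-SVP. This step's barrier is 36.2 kcal/mol at B3LYP-D3(BJ)/def2-SVP and 29.8 kcal/mol at B3LYP-D3(BJ)/def2-TZVP: it moves by -6.4 kcal/mol. Among the 203 steps of its class computed alike the median move is -5.7 kcal/mol; between -6.8 kcal/mol and -5.2 kcal/mol lie eight of ten: this step lies inside that span. For a next step of this class computed alike: add the class's median to the barrier at B3LYP-D3(BJ)/def2-SVP and allow for 1.1 kcal/mol: so near the sum came to the barrier at B3LYP-D3(BJ)/def2-TZVP in eight of ten or more of these steps. Tried on this step: 30.5 kcal/mol expected, 29.8 kcal/mol found at B3LYP-D3(BJ)/def2-TZVP: off by 0.7 kcal/mol, inside the allowance.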